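The forecaster could see the two drawn structures, the list of bonds that change, and the method to be used; it could see no energy, no length and no charge. The reactant `N#C[C:1]1=[CH:7][CH:2]2N[CH:8]12` is a bicycle. A four-membered ring holds C1, C7, C2 and C8, with the double bond between C1 and C7 and the cyano group on C1. A three-membered ring holds C2, C8 and the nitrogen, which carries a hydrogen. The two rings share C8-C2. When C8-C2 breaks, the atoms that remain joined make up one five-membered ring, and the product `N#C[c:1]1[cH:7][cH:2][nH][cH:8]1` is drawn as a pyrrole that bears the cyano group on C1.

The forecaster reasoned that the opening would be driven both by the relief of the fused small rings and by the stabilisation of the pyrrole sextet. It reasoned that orbital symmetry should hamper a purely pericyclic opening of such a bicycle. The forecaster argued that the nitrogen lone pair would support positive character growing at C8 as the shared bond lengthens, and that the cyano group would take up electron density from the pi system developing over C7 and C2. A polarised transition state was therefore expected, with a barrier below that of an all-carbon analogue. The forecaster judged that the step would release a great deal of energy, so that the transition state should come early. The shared bond was expected to be stretched beyond a normal single bond but still some way from broken.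

The geometry comes before the energies. The optimised reactant has C8-C2 measuring 1.48 Å at the reactant end of the path. The saddle point, identified by a single imaginary frequency of 1112i cm-1, shows C8-C2 measuring 1.96 Å at the transition state. On this length, the forecast of 2.02 Å for C8-C2 is 0.06 Å longer than the calculated value and counts as a hit.

The electronic structure needs a convention: the charges are IAO charges and the bond orders are of Wiberg's kind, in the IAO basis, at B3LYP-D3(BJ)/def2-SVP. Around the four-membered ring the saddle point has a C8-C2 bond order of 0.39 at the transition state, beside a C8-C1 bond order of 0.97. The other two ring bonds show a C1-C7 bond order of 1.42 and a C2-C7 bond order of 1.28. At the two ends of the shared bond, C8 carries a charge of -0.03 e on C8 at the reactant end of the path and then a charge of 0.21 e on C8 at the transition state. Its partner C2 carries a charge of -0.05 e on C2 at the reactant end of the path and then a charge of -0.21 e on C2 at the transition state. As a course of events, the path has a single stage. On the scale of bond order, C8-C2 has covered 68% of the way to its product bond order at the transition state. The blind forecast that the transition state would be early does not hold: this is a late transition state.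

The energies remain, and their convention is stated once: what follows is electronic energy at ωB97M-V/def2-TZVP on geometries from B3LYP-D3(BJ)/def2-SVP in the gas phase wherever nothing else is named, with each barrier counted from the minimum at the reactant end of the path. Between reactant and pyrrole the calculation finds a reaction energy in electronic energy between the minima at the two ends of the path at ωB97M-V/def2-TZVP//B3LYP-D3(BJ)/def2-SVP in the gas phase that comes to -76.7 kcal/mol. The climb to the saddle point comes out as a barrier in electronic energy above the minimum at the reactant end of the path at ωB97M-V/def2-TZVP//B3LYP-D3(BJ)/def2-SVP in the gas phase that comes to 38.8 kcal/mol. For this height, the blind forecast of 19.0 kcal/mol for the barrier in electronic energy above the minimum at the reactant end of the path at ωB97M-V/def2-TZVP//B3LYP-D3(BJ)/def2-SVP in the gas phase lies 19.8 kcal/mol under the calculated value.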